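The reactant `C[C@@H]1C[C@:9]2(C)[N:7]=[N:3][C@H:2]1[N:5]=[N:6]2` is a bicyclic molecule with two bridgehead carbons, C9 and C2. C9 carries a methyl group and C2 carries a hydrogen. Three bridges of two atoms join them: an azo bridge of N7 and N3, an azo bridge of N5 and N6, and a carbon bridge of a methylene group and a methine carbon. That methine carbon bears the second methyl group and stands next to C2.

What happens to this skeleton? The step as drawn is `C[C@@H]1C[C@:9]2(C)[N:7]=[N:3][C@H:2]1[N:5]=[N:6]2>>C[C@@H]1C[C:9](C)=[N:7][N:3]=[CH:2]1.[N:5]#[N:6]`.

As drawn, from left to right, this step is a retro-Diels-Alder loss of dinitrogen from the bicyclic adduct of an azine and an alkene.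

Which bonds are involved? C9-N6 and N5-C2 break. C9-N7 rises to a double bond, C2-N3 rises to a double bond, N5-N6 rises to a triple bond, and N3-N7 drops to a single bond. N5 and N6 leave as a molecule of dinitrogen.

Which way should the energy go? The forecaster expected a strongly downhill step. The forecaster reasoned that dinitrogen was an exceptionally stable small molecule. The forecaster argued that the bicyclic framework would relax and that the two new carbon-nitrogen double bonds would conjugate through N3-N7.

How hard should the step be? The forecaster judged that C9-N6 and N5-C2 would have to stretch considerably to reach the saddle point. It expected the new conjugated system to be only partly developed there. It reasoned that the azo nitrogens N7 and N3 would spread the incipient radical character and lower the barrier.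

How high is the barrier in the calculation? Energies are given in electronic energy at ωB97M-V/def2-TZVP//B3LYP-D3(BJ)/def2-SVP in the gas phase, unless something else is named, and a barrier is counted from the reactant at its lowest located minimum. The saddle point stands at a barrier of 12.8 kcal/mol in electronic energy above the reactant at its lowest located minimum at ωB97M-V/def2-TZVP//B3LYP-D3(BJ)/def2-SVP in the gas phase. The blind forecast of 32.0 kcal/mol for the barrier in electronic energy above the reactant at its lowest located minimum at ωB97M-V/def2-TZVP//B3LYP-D3(BJ)/def2-SVP in the gas phase came out 19.2 kcal/mol too high.

From where else can the climb start? The path has a starting point of its own, the minimum at its reactant end. For that start the path shows a barrier of 12.8 kcal/mol in electronic energy above the minimum at the reactant end of the path at ωB97M-V/def2-TZVP//B3LYP-D3(BJ)/def2-SVP in the gas phase.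

What do other methods make of the same geometries? The barrier in electronic energy above the reactant at its lowest located minimum in the gas phase, always with the saddle point and the minima on both sides as optimised at B3LYP-D3(BJ)/def2-SVP, comes to 9.9 kcal/mol at B3LYP-D3(BJ)/def2-SVP, 9.5 kcal/mol at B3LYP/6-31G(d), 9.8 kcal/mol at B3LYP-D3(BJ)/6-31G(d), 14.3 kcal/mol at ωB97X-D/def2-SVP and 12.8 kcal/mol at ωB97M-V/def2-TZVP.

How far does each alternative move the number? In electronic energy in the gas phase, the change from B3LYP-D3(BJ)/def2-SVP to B3LYP/6-31G(d)//B3LYP-D3(BJ)/def2-SVP moves the barrier, counted from the reactant at its lowest located minimum, by 0.4 kcal/mol, which counts as about the same. Next, in electronic energy in the gas phase, the change from B3LYP-D3(BJ)/def2-SVP to B3LYP-D3(BJ)/6-31G(d)//B3LYP-D3(BJ)/def2-SVP moves the barrier, counted from the reactant at its lowest located minimum, by 0.1 kcal/mol, which counts as about the same. Finally, in electronic energy in the gas phase, the change from B3LYP-D3(BJ)/def2-SVP to ωB97X-D/def2-SVP//B3LYP-D3(BJ)/def2-SVP raises the barrier, counted from the reactant at its lowest located minimum, by 4.4 kcal/mol.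

Where does the step lead? The calculation arrives at a reaction energy in electronic energy between the minima at the two ends of the path at ωB97M-V/def2-TZVP//B3LYP-D3(BJ)/def2-SVP in the gas phase that comes to -37.2 kcal/mol. Beside it stands a reaction energy in electronic energy between the minima at the two ends of the path at B3LYP-D3(BJ)/def2-SVP in the gas phase that comes to -34.9 kcal/mol. The balance of the whole step is a reaction energy in electronic energy between the separate, relaxed molecules of the two sides at ωB97M-V/def2-TZVP//B3LYP-D3(BJ)/def2-SVP in the gas phase that comes to -35.6 kcal/mol. The blind forecast of -38.0 kcal/mol for the reaction energy in electronic energy between the separate, relaxed molecules of the two sides at ωB97M-V/def2-TZVP//B3LYP-D3(BJ)/def2-SVP in the gas phase came out 2.4 kcal/mol too low.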